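For the rearrangement `C[CH2:9][N:5]1C(N)(N)[NH+]=[C-:4]1>>C[CH2:9][C:4]1=[N:5]C(N)(N)N1`, how high is the barrier, and where between reactant and product does the transition state stand? The convention comes in the next sentence: what follows is electronic energy at B3LYP-D3/TZVP in the gas phase wherever nothing else is named, with each barrier counted from the reactant as the data set optimised it on its own. The energies are the RGD1 data set's own, at B3LYP-D3/TZVP; the set assigned the saddle point to this reaction with a trained classifier and reports no path followed from it at a DFT level; bond orders and charges are ours, at B3LYP-D3(BJ)/def2-SVP on the data set's geometries.

Read the structures as drawn. The reactant `C[CH2:9][N:5]1[C-:4]=[NH+]C1(N)N` is a ring of four atoms. N5 carries the ethyl group through C9 and is bonded to C4, which is drawn with a formal negative charge next to a protonated ring nitrogen with a formal positive charge. The fourth ring atom is a carbon with two amino groups, drawn alike on both sides. In the product `C[CH2:9][C:4]1=[N:5]C(N)(N)N1` the ethyl group stands on C4, no formal charge is drawn, C4-N5 rises to a double bond, and the bond between C4 and the other ring nitrogen drops to a single bond. Between the two pictures C9-C4 forms and C9-N5 breaks. C4 and N5 are bonded to each other, so the reacting atoms C9, C4 and N5 make a ring of three atoms at the saddle point.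

What geometry would such a saddle point have? The forecaster pictured C9 bridging the two ring atoms. The forecaster reasoned that C9 could not stand far from either, since N5 and C4 are themselves bonded neighbours. It expected the forming bond to be the slightly longer of the two, because it thought the migrating carbon would still be more attached to its origin. For the new bond, the blind forecast of 2.05 Å for C9-C4 at the transition state came out 0.09 Å too long, which counts as a hit. For the old one, the forecast of 1.95 Å for C9-N5 came out 0.02 Å too short, which counts as a hit.

How far has each bond come? On the terms used, by bond order is meant the Wiberg bond order in the IAO basis, by charge the IAO charge, at B3LYP-D3(BJ)/def2-SVP on the data set's geometries. The saddle point shows C9-C4 with a bond order of 0.46 at the transition state and C9-N5 with a bond order of 0.45. As shares of the change between reactant and product, C9-C4 has made 45% of its change in bond order, and C9-N5 has made 56% of its change in bond order. The bond that stays, between the two ring atoms, appears as C4-N5 with a bond order of 1.45. On the position of the saddle point, on average the two forming and breaking bonds stand at 50% of their change in bond order, and the transition state is central.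

How high is the barrier? The forecaster argued that an alkyl shift of this kind should be costly, since the migrating group would have no pi system to stabilise a three-centre arrangement. It also expected a penalty from lost donation of the nitrogen lone pair to C4. Against this the forecaster held that the reactant would be high in energy and that the product would be much the more stable. The forecaster concluded that these effects should offset each other in part. The calculation gives a barrier of 57.1 kcal/mol in electronic energy at B3LYP-D3/TZVP in the gas phase (above the reactant as the data set optimised it on its own). On the height of the climb, the blind forecast of 33.0 kcal/mol for the barrier in electronic energy at B3LYP-D3/TZVP in the gas phase (above the reactant as the data set optimised it on its own) came out 24.1 kcal/mol too low. For the balance of the two sides the calculation gives a reaction energy of -34.2 kcal/mol in electronic energy at B3LYP-D3/TZVP in the gas phase (between the molecules of the two sides, each as the data set optimised it on its own). The way back faces a 91.3 kcal/mol reverse barrier in electronic energy at B3LYP-D3/TZVP in the gas phase (above the product as the data set optimised it on its own).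

The answer: a barrier of 57.1 kcal/mol in electronic energy at B3LYP-D3/TZVP in the gas phase (above the reactant as the data set optimised it on its own); a central transition state.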